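The forecaster pictured a ring closure in one motion on seeing the two molecules. What can be read off the drawings before any guess is weighed? One molecule is `[CH2:6]=[CH:2]/[CH:7]=[CH:1]/COC`, a chain of four carbons, C1, C7, C2 and C6, with a methoxymethyl group on C1. The other is `N#C/[CH:3]=[CH:5]\C#N`, an alkene whose carbons C3 and C5 each carry a cyano group. In the product `COC[C@@H:1]1[CH:7]=[CH:2][CH2:6][C@H:3](C#N)[C@@H:5]1C#N` a six-membered ring has closed. C6-C3 forms and C1-C5 forms. C2-C7 rises to a double bond, while C6-C2, C7-C1 and C3-C5 each drop to a single bond.

How high did the forecaster think the climb would be? The forecaster reasoned that the two cyano groups pull down the empty orbital of the alkene, so that it should pair well with the filled orbital of the four-carbon chain. It thought that the methoxymethyl group would push the same way, though only mildly. From this the barrier was expected to lie well below that of a pair without such groups.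

What of the two new bonds? The forecaster argued that both should come out alike in length, since the cyano groups sit on both alkene carbons alike. It expected the bond to C1 to be somewhat the longer one, since the methoxymethyl group stands there. Both were expected to remain long against a finished single bond, so the transition state should sit early on the path.

Now the calculation, and names are needed to begin with: partner A is `[CH2:6]=[CH:2]/[CH:7]=[CH:1]/COC`, which bears C1, C2, C6 and C7, and partner B is `N#C/[CH:3]=[CH:5]\C#N`, which bears C3 and C5. The reacting atoms form a ring of six atoms at the endo transition state, and the path runs in one stage. What has to be known next is how far apart the ends of the new bonds stand there. The optimised saddle point has C6-C3 at 2.21 Å at the transition state; the forecast of 2.19 Å for C6-C3 was 0.02 Å too short, which counts as a hit. For the other closing contact the same structure shows C1-C5 at 2.30 Å. On that distance, the forecast of 2.31 Å for C1-C5 was 0.01 Å too long, which counts as a hit. As a yardstick, the finished ring has C6-C3 at 1.54 Å at the product end of the path and C1-C5 at 1.55 Å.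

Does a distance alone say how much bond there is? A second measure is wanted, and its meaning has to be fixed: the charges are IAO charges and the bond orders are of Wiberg's kind, in the IAO basis, at B3LYP-D3(BJ)/def2-SVP. By that measure C6-C3 has made 37% of its change in bond order at the transition state, and C1-C5 has made 32% of its change in bond order. In the mean, the two forming bonds have made 35% of their change in bond order on average. Where along the path does the saddle point then lie? The blind forecast that the transition state would be early holds: this is an early transition state.

Which orbitals meet? In the computed frontier energies, the gap from the HOMO of partner A to the LUMO of partner B at B3LYP-D3(BJ)/def2-SVP, 3.2 eV, is smaller than the gap from the HOMO of partner B to the LUMO of partner A at B3LYP-D3(BJ)/def2-SVP, 7.5 eV.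

That leaves the height of the climb, and a height needs a convention: barriers are counted from the separated molecules; unless something else is named they are given in electronic energy, in the gas phase, at ωB97M-V/def2-TZVP//B3LYP-D3(BJ)/def2-SVP. At the level of the geometry itself the calculation gives a 7.2 kcal/mol barrier in electronic energy above the separated molecules at B3LYP-D3(BJ)/def2-SVP in the gas phase. How is that figure made up? Bending the molecules costs 21.2 kcal/mol of electronic energy to distort partner A into its transition-state shape at B3LYP-D3(BJ)/def2-SVP in the gas phase and 10.6 kcal/mol of electronic energy to distort partner B into its transition-state shape at B3LYP-D3(BJ)/def2-SVP in the gas phase. Against this stands an electronic interaction energy of -24.5 kcal/mol between the two distorted partners at the transition state at B3LYP-D3(BJ)/def2-SVP in the gas phase. The ring closure comes with a reaction energy in electronic energy between the separate, relaxed molecules of the two sides at ωB97M-V/def2-TZVP//B3LYP-D3(BJ)/def2-SVP in the gas phase that comes to -50.9 kcal/mol. The refined single-point energy yields a 13.1 kcal/mol barrier in electronic energy above the separated molecules at ωB97M-V/def2-TZVP//B3LYP-D3(BJ)/def2-SVP in the gas phase. The blind forecast of 13.5 kcal/mol for the barrier in electronic energy above the separated molecules at ωB97M-V/def2-TZVP//B3LYP-D3(BJ)/def2-SVP in the gas phase was 0.4 kcal/mol too high, which counts as a hit.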